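We begin at the reactant end of the path, where each bond stands as drawn, and we write the whole step on the board: `O=c1o[cH:2][cH:5][cH:6][cH:8]1.C[C:9](C1CC1)=[CH2:7]>>C[C@:9]1(C2CC2)[C@H:2]2OC(=O)[C@H:8]([CH:6]=[CH:5]2)[CH2:7]1`. The step drawn here, read from left to right, is a Diels-Alder reaction of a 2-pyrone with an alkene.

Let us read the left side slowly. The pyrone `O=c1[cH:8][cH:6][cH:5][cH:2]o1` is a six-membered ring that holds one ring oxygen and a carbonyl carbon. C2 is the ring carbon joined to that oxygen, C8 is the ring carbon joined to the carbonyl carbon, and C5 and C6 link the two. The alkene `[CH2:7]=[C:9](C)C1CC1` carries a methyl group and a cyclopropyl group on C9, and C7 is its methylene end.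

Now we compare with the right side, `C[C@@:9]1(C2CC2)[CH2:7][C@H:8]2[CH:6]=[CH:5][C@@H:2]1OC2=O`. Two bonds form: C8-C7 and C2-C9. C9 then has four carbon neighbours: the methyl carbon, a cyclopropyl carbon, C7 and C2. The ring oxygen and the carbonyl carbon stay in place as a bridge between C2 and C8. In the drawing, C7-C9, C2-C5 and C6-C8 drop to single bonds, and C6-C5 rises to a double bond.

Before we follow the path, we fix our terms on the board. By bond order is meant the Wiberg bond order in the IAO basis. The setting, unless another is named: electronic energy, B3LYP-D3(BJ)/def2-SVP, the gas phase; a barrier is measured from the complex of the two partners.

Where along the path does the transition state lie? 47% of the stretch of the path in which the bonds change lies before the transition state. Judged by how far the bond changes have come, the transition state is early.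

We look at the pairs C8 and C7, and C2 and C9. 47% of the way along the stretch of the path in which the bonds change the electronic energy at B3LYP-D3(BJ)/def2-SVP in the gas phase lies 23.8 kcal/mol above the complex of the two partners; C8-C7 measures 2.19 Å (bond order 0.40), C2-C9 measures 2.22 Å (0.36). This saddle point has a barrier of 23.8 kcal/mol above the complex of the two partners, in electronic energy at B3LYP-D3(BJ)/def2-SVP in the gas phase. Beside it stands a barrier of 26.6 kcal/mol above the complex of the two partners, in electronic energy at ωB97M-V/def2-TZVP//B3LYP-D3(BJ)/def2-SVP in the gas phase.

Do the two new bonds change together, or one after the other? Along the path C8-C7 and C2-C9 change together. C8-C7 reaches half of its change at 53% of the stretch of the path in which the bonds change, and C2-C9 reaches half of its change at 55% of that stretch.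

Next we return to the same two pairs of atoms, C8 and C7, and C2 and C9. 75% of the way along the stretch of the path in which the bonds change the electronic energy at B3LYP-D3(BJ)/def2-SVP in the gas phase lies 11.8 kcal/mol above the complex of the two partners; C8-C7 measures 1.91 Å (bond order 0.76), C2-C9 measures 1.93 Å (0.72). Note that the point at 75% of that stretch is not the path's end: its energy stands 28.7 kcal/mol above the minimum at the product end of the path. The calculation finds a reaction energy between the minima at the two ends of the path, in electronic energy at B3LYP-D3(BJ)/def2-SVP in the gas phase that comes to -16.9 kcal/mol. On the same geometries the more reliable ωB97M-V/def2-TZVP gives this step a reaction energy of -24.1 kcal/mol.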